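Start with the groups on the reacting atoms. The three-nitrogen chain `C/[N:5]=[N+:9](\C)[N-:4]C1CCC1` carries a methyl group on N5 at one end and a cyclobutyl ring on N4 at the other, and its central N9 bears a methyl group of its own. As drawn, N9 has the formal positive charge, N4 has the formal negative charge, and N5 is joined to N9 by a double bond. The alkyne `Cl[C:3]#[CH:8]` has two unlike ends: C3 bears chlorine and C8 bears hydrogen.

Which bonds can these two molecules make? The ends of the chain, N5 and N4, each take up one carbon, and the alkyne offers exactly two, so a ring of five atoms closes whichever way they meet. Only the pairing can differ. On path 1, N5-C8 and N4-C3 form: `C/[N:5]=[N+:9](\C)[N-:4]C1CCC1.Cl[C:3]#[CH:8]>>C[N:5]1[N:9](C)[N:4](C2CCC2)[C:3](Cl)=[CH:8]1`. This puts chlorine on the ring carbon next to the cyclobutyl-bearing nitrogen, in `C[N:5]1[CH:8]=[C:3](Cl)[N:4](C2CCC2)[N:9]1C`. On path 2, N5-C3 and N4-C8 form: `C/[N:5]=[N+:9](\C)[N-:4]C1CCC1.Cl[C:3]#[CH:8]>>C[N:5]1[N:9](C)[N:4](C2CCC2)[CH:8]=[C:3]1Cl`. Here chlorine ends up on the ring carbon next to the methyl-bearing N5, in `CN1C(Cl)=CN(C2CCC2)N1C`.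

Which pairing would one expect to have the lower barrier? The forecaster reasoned that the formal negative charge would make N4 the nucleophilic end of the chain and N5 the electrophilic one, which is probably mistaken, as resonance shares that charge between the ends and leaves them much alike. The forecaster argued that the lone pair of chlorine would push the larger unoccupied-orbital coefficient onto C8, which is probably the wrong way round, as such donation would be expected to put it on C3. On those premises, the pairing should join N4 to C8 and N5 to C3. The forecaster expected that the cyclobutyl ring on N4 and the chlorine on C3 would get in each other's way on path 1. The forecaster judged that path 2 would have the lower barrier. Unless something else is named, an energy here is an electronic energy at ωB97M-V/def2-TZVP on geometries from B3LYP-D3(BJ)/def2-SVP in the gas phase, and a barrier is counted from the separated molecules. The blind forecast that path 2 would have the lower barrier does not hold: the barrier in electronic energy above the separated molecules at ωB97M-V/def2-TZVP//B3LYP-D3(BJ)/def2-SVP in the gas phase on path 1, 16.7 kcal/mol, and that on path 2, 15.9 kcal/mol, are about the same.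

How far apart do these two barriers stand? The barrier in electronic energy above the separated molecules at ωB97M-V/def2-TZVP//B3LYP-D3(BJ)/def2-SVP in the gas phase of path 2 and that of path 1 lie 0.8 kcal/mol apart, which counts as about the same. Path 2 and path 1 lie too close to name a winner.

What do the two transition states look like? Each has the reacting atoms in a ring of five atoms, and the two new bonds can be followed on each. The charges are IAO charges and the bond orders are of Wiberg's kind, in the IAO basis, at B3LYP-D3(BJ)/def2-SVP. For path 1, N5-C8 stands at 31% of its change in bond order at the transition state of path 1, while N4-C3 stands at 28% of its change in bond order. N5-C8 and N4-C3 are about equally far along at the transition state of path 1. Turning to path 2, N5-C3 stands at 30% of its change in bond order at the transition state of path 2, while N4-C8 stands at 30% of its change in bond order. N5-C3 and N4-C8 are about equally far along at the transition state of path 2. Seen along the whole reaction path, the transition state is early in both paths.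

Where do the two paths differ in charge? The alkyne carbons are the atoms to compare. Path 1 has a charge of -0.23 e on C8 at the transition state of path 1 and a charge of -0.14 e on C3. Path 2 has a charge of -0.26 e on C8 at the transition state of path 2 and a charge of -0.11 e on C3. Across the chain, the two paths are about the same in the charge on N5 and the charge on N4, all at the transition state.

What about the products? The two are isomers, with the same ring and the same groups, and chlorine stands on the other ring carbon. Set side by side, the reaction energy in electronic energy between the separate, relaxed molecules of the two sides at ωB97M-V/def2-TZVP//B3LYP-D3(BJ)/def2-SVP in the gas phase on path 1, -60.3 kcal/mol, and that on path 2, -60.0 kcal/mol, are about the same.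

What do the barriers look like on the method that supplied the geometries? The barrier in electronic energy above the separated molecules at B3LYP-D3(BJ)/def2-SVP in the gas phase on path 1, 12.2 kcal/mol, and that on path 2, 11.3 kcal/mol, are about the same.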